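Bonds to make and break, labels as in `COC(=O)[C:5](Cl)=[CH2:1].C[C:2](=[O:9])[O:6][OH:8]>>COC(=O)[C@:5]1(Cl)[CH2:1][O:8]1.C[C:2]([OH:9])=[O:6]`: C1-O8, C5-O8 and H8-O9 form, O8-H8 and O8-O6 break. The step drawn here, read from left to right, is an epoxidation of an alkene by a peracid (the Prilezhaev reaction).

The alkene is `COC(=O)[C:5](Cl)=[CH2:1]`, a methyl ester. C1 is its methylene end and carries two hydrogens and nothing else. C5, the other alkene carbon, carries no hydrogen: a chlorine and the ester group sit on it, the ester bound through its carbonyl carbon. The peracid is `C[C:2](=[O:9])[O:6][OH:8]`, peracetic acid. C2 is its carbonyl carbon, with a methyl group, a double bond to O9 and a single bond to O6. O6 is joined to O8, and O8 carries H8, the acid hydrogen at the peroxy end. Both new carbon-oxygen bonds go to one oxygen: O8 parts from O6 and ends up on C1 and on C5. H8 parts from O8 and ends up on O9, the carbonyl oxygen of the same molecule. C1-C5 drops to a single bond. At the carboxyl carbon, C2-O9 drops to a single bond and O6-C2 rises to a double bond. The chlorine, the ester group and the methyl group of the peracid keep their bonds as drawn. New in `COC(=O)[C@:5]1(Cl)[CH2:1][O:8]1` is a three-membered ring of C1, C5 and O8, an epoxide, and C5 is now a stereocentre bearing the chlorine and the ester group. New in `C[C:2](=[O:6])[OH:9]`, acetic acid, is the hydroxyl group at O9, with O6 as the carbonyl oxygen.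

Electronic energies in the gas phase, barriers from the separated molecules; both levels on geometries from B3LYP-D3(BJ)/def2-SVP. -3.5 kcal/mol: by so much this step's barrier moves from B3LYP/def2-SVP, 19.4 kcal/mol, to B3LYP-D3(BJ)/def2-SVP, 15.9 kcal/mol. The class's own record, 149 steps computed alike: a median move of -4.3 kcal/mol, eight of ten from -5.4 kcal/mol to -3.5 kcal/mol: this step lies at the upper edge of that span. The barrier at B3LYP/def2-SVP with the class's median added came within 1.1 kcal/mol of the barrier at B3LYP-D3(BJ)/def2-SVP in eight of ten or more of these steps: allow for as much on a next step of the class. Tried on this step: 15.1 kcal/mol expected, 15.9 kcal/mol found at B3LYP-D3(BJ)/def2-SVP: off by 0.8 kcal/mol, inside the allowance. With the geometries unchanged, a better level, ωB97M-V/def2-TZVP, gives this step a barrier of 29.4 kcal/mol.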